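A: Start with `C[n:4]1c(N)[cH:2][cH:6][cH:8]1`. It is a five-membered ring with one nitrogen, N4, which bears a methyl group. One ring neighbour of N4 is the carbon that carries the amino group; the other is C8, which has one hydrogen. C6 sits between C8 and C2 and holds H6.

B: And the product?

A: `C[N:4]1[C+](N)[CH:2]=[C-:6][CH2:8]1`. H6 has left C6 and now sits on the neighbouring C8, which becomes a methylene carbon. As drawn, C6 is left with a formal negative charge and the amino-bearing carbon with a formal positive charge.

B: So C6-H6 breaks and C8-H6 forms, in the same step. What ring do the reacting atoms make at the saddle point?

A: A ring of three atoms: C6, H6 and C8. The hydrogen passes from one carbon to the adjacent one.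

B: Where were the geometries found?

A: The saddle point and the minima on both sides were optimised at B3LYP-D3(BJ)/def2-SVP in the gas phase. The other levels are single points on those geometries.

B: Then the open questions. How high is the climb for this hydrogen shift? How does the number move when the dispersion term is left out, and how when the level is changed altogether?

A: A convention to begin with: energies are given in electronic energy at B3LYP-D3(BJ)/def2-SVP in the gas phase, unless something else is named, and a barrier is counted from the minimum at the reactant end of the path.

B: Begin with the dispersion term.

A: The calculation gives a plain answer there: at B3LYP-D3(BJ)/def2-SVP, in electronic energy, the D3(BJ) dispersion term moves the barrier, counted from the minimum at the reactant end of the path, by 0.1 kcal/mol, which counts as about the same.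

B: And the other level?

A: According to the calculation, set against B3LYP-D3(BJ)/def2-SVP, M06-2X/def2-TZVP//B3LYP-D3(BJ)/def2-SVP lowers the barrier, counted from the minimum at the reactant end of the path, by 1.1 kcal/mol, both in electronic energy in the gas phase.

B: Now the barriers themselves, in that order of levels.

A: The calculation finds that on the geometries optimised at B3LYP-D3(BJ)/def2-SVP, the saddle point's and those of the minima on both sides, the barrier in electronic energy above the minimum at the reactant end of the path in the gas phase comes to 71.1 kcal/mol at B3LYP-D3(BJ)/def2-SVP, 71.0 kcal/mol at B3LYP/def2-SVP and 69.9 kcal/mol at M06-2X/def2-TZVP.

B: What about the energy of the product end, with its two formal charges?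

A: At the geometry's own level the calculation gives a reaction energy of 53.2 kcal/mol in electronic energy between the minima at the two ends of the path at B3LYP-D3(BJ)/def2-SVP in the gas phase.

B: With the dispersion term left out?

A: There the calculation gives a reaction energy of 53.3 kcal/mol in electronic energy between the minima at the two ends of the path at B3LYP/def2-SVP//B3LYP-D3(BJ)/def2-SVP in the gas phase.

B: And at the remaining level?

A: For that one the calculation gives a reaction energy of 53.3 kcal/mol in electronic energy between the minima at the two ends of the path at M06-2X/def2-TZVP//B3LYP-D3(BJ)/def2-SVP in the gas phase.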